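The diazo compound `[N-:9]=[N+:2]=[CH:8]c1ccccc1` carries a phenyl ring and one hydrogen directly on its diazo carbon, C8. C8 is bonded to N2, the central nitrogen, which bears the formal plus charge; N2 is bonded to the end nitrogen, N9, which bears the formal minus charge. The partner, `[S:7]=[C:5]1CCCCC1`, is a six-membered carbon ring in which one ring carbon, C5, carries a double bond to sulfur, S7. The two ring neighbours of C5 are methylene groups. Written with labels, the step is `c1ccc([CH:8]=[N+:2]=[N-:9])cc1.C1CC[C:5](=[S:7])CC1>>c1ccc([C@@H:8]2[N:2]=[N:9][C:5]3(CCCCC3)[S:7]2)cc1`. The step drawn here, read from left to right, is a 1,3-dipolar cycloaddition of a diazo compound to a thiocarbonyl group.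

The new bonds join the ends of the diazo unit to the two atoms of the thiocarbonyl group: C8-S7 forms on one side and N9-C5 forms on the other. C8-N2 drops to a single bond, and S7-C5 drops to a single bond. At the saddle point the reacting atoms form a ring of five atoms. The product `c1ccc([C@@H:8]2[N:2]=[N:9][C:5]3(CCCCC3)[S:7]2)cc1` carries no formal charges. What is new in it is a five-membered ring made up of C8, N2, N9, C5 and S7. C8 now bears the phenyl ring, the hydrogen, N2 and S7, and it is drawn with a defined configuration. C5 now bears S7, N9 and its two methylene neighbours, and it is a spiro carbon shared by the new ring and the six-membered carbon ring.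

On geometries from B3LYP-D3(BJ)/def2-SVP throughout: electronic energies in the gas phase, with barriers from the separated molecules. 2.1 kcal/mol at B3LYP-D3(BJ)/def2-SVP, 5.5 kcal/mol at ωB97M-V/def2-TZVP: this step's barrier moves by +3.4 kcal/mol between the two. For that change the class's median is +4.2 kcal/mol over 41 steps computed alike; eight of ten lie between +3.2 kcal/mol and +5.0 kcal/mol; this step lies inside that span. Take the barrier at B3LYP-D3(BJ)/def2-SVP of a next step computed alike and add the median of its class; the barrier at ωB97M-V/def2-TZVP should lie within 1.0 kcal/mol of that: eight of ten or more of the counted steps lay inside. Taken as it is, this step's barrier at B3LYP-D3(BJ)/def2-SVP misses the one at ωB97M-V/def2-TZVP by 3.4 kcal/mol; the sum with the median, 6.3 kcal/mol, is 0.8 kcal/mol off, within the allowance. This step is one of the 41 steps counted.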